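Take the reaction as drawn, `FC(F)(F)[C:6](=[NH:7])[O:4][CH2:3]/[CH:8]=[CH:1]/c1ccco1>>FC(F)(F)[C:6]([NH:7][C@@H:1](c1ccco1)[CH:8]=[CH2:3])=[O:4]`, and ask what has to be made and what has to be broken. N7-C1 forms and O4-C3 breaks. In the same step C6-O4 rises to a double bond and N7-C6 drops to a single bond, while along the carbon chain C3-C8 rises to a double bond and C8-C1 drops to a single bond. Two things stay put as drawn: the trifluoromethyl group on C6 and the five-membered ring on C1.

As drawn, from left to right, this step is a [3,3]-sigmatropic rearrangement of an allylic imidate to an amide (the Overman type).

What has to be known before any barrier for this step can be weighed? Where its number comes from. The saddle point and the minima on both sides were optimised at B3LYP-D3(BJ)/def2-SVP in gas phase, and at that saddle point the reacting atoms N7, C1, C8, C3, O4 and C6 form a ring of six atoms, a chair. Every other level here is a single point on those structures. Two questions stay open. How far does the number differ from level to level? And how high is the barrier at each level?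

Unless something else is named, an energy here is an electronic energy at B3LYP-D3(BJ)/def2-SVP in the gas phase, and a barrier is counted from the reactant at its lowest located minimum.

A sceptic asks for the shifts ahead of the barriers. What does going to M06-2X/6-31G(d) do? For this saddle point, in electronic energy in the gas phase, the change from B3LYP-D3(BJ)/def2-SVP to M06-2X/6-31G(d)//B3LYP-D3(BJ)/def2-SVP raises the barrier, counted from the reactant at its lowest located minimum, by 9.3 kcal/mol. And what does going to M06-2X/def2-TZVP do? Here, in electronic energy in the gas phase, the change from B3LYP-D3(BJ)/def2-SVP to M06-2X/def2-TZVP//B3LYP-D3(BJ)/def2-SVP raises the barrier, counted from the reactant at its lowest located minimum, by 8.6 kcal/mol.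

Now the heights themselves, level by level. Starting from the level that located the saddle point, the calculation gives a 31.6 kcal/mol barrier in electronic energy above the reactant at its lowest located minimum at B3LYP-D3(BJ)/def2-SVP in the gas phase. Next comes a 40.9 kcal/mol barrier in electronic energy above the reactant at its lowest located minimum at M06-2X/6-31G(d)//B3LYP-D3(BJ)/def2-SVP in the gas phase. The remaining single point yields a 40.2 kcal/mol barrier in electronic energy above the reactant at its lowest located minimum at M06-2X/def2-TZVP//B3LYP-D3(BJ)/def2-SVP in the gas phase.

A barrier leaves one thing open: where do the two sides of the reaction stand relative to each other? The calculation has a reaction energy in electronic energy between the separate, relaxed molecules of the two sides at B3LYP-D3(BJ)/def2-SVP in the gas phase that comes to -11.8 kcal/mol. The first of the single-point levels brings a reaction energy in electronic energy between the separate, relaxed molecules of the two sides at M06-2X/6-31G(d)//B3LYP-D3(BJ)/def2-SVP in the gas phase that comes to -9.4 kcal/mol. The second brings a reaction energy in electronic energy between the separate, relaxed molecules of the two sides at M06-2X/def2-TZVP//B3LYP-D3(BJ)/def2-SVP in the gas phase that comes to -9.2 kcal/mol.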